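A: To get from left to right in `C1CC([C:8]([CH:6]=[CH2:7])=[N+:9]=[N-:3])C1>>C1CC([C:8]2=[CH:6][CH2:7][N:3]=[N:9]2)C1`, C7-N3 forms, C7-C6 and C8-N9 drop to single bonds and C6-C8 rises to a double bond. Nothing has to break outright.

B: Where do those atoms sit in the reactant?

A: Start from C8. It carries three groups: the cyclobutane ring, the vinyl group and the diazo group. The vinyl group is C6 double-bonded to C7, with C7 as the methylene end. The diazo group runs from C8 through N9 to the terminal N3, with the formal positive charge on N9 and the formal negative charge on N3. Read along the chain, that gives five atoms in a row: C7, C6, C8, N9, N3.

B: So the two ends of that chain are the atoms that meet?

A: Yes. Joining C7 and N3 closes a ring of five atoms, and the product is that ring.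

B: What is left of the diazo group in the product?

A: N9 and N3 are drawn with a double bond between them on both sides of the arrow, and both are now ring atoms. N3 is bonded to C7, N9 is bonded to C8, and the formal charges are gone.

B: And the double bond of the vinyl group?

A: In the product C6 is double-bonded to C8, and C7 is a methylene carbon between C6 and N3.

B: Does any hydrogen change its place?

A: None does. C6 bears one hydrogen on both sides and C7 bears two. The cyclobutane ring hangs from C8 on both sides as well, drawn the same.

B: What does that closure cost?

A: Energies are electronic, at B3LYP-D3(BJ)/def2-SVP; the barrier is counted from the minimum at the reactant end of the path; each number in a solvent rests on single points at the gas-phase geometries and is set against the gas phase; 0.5 kcal/mol or less counts as about the same. The calculation finds for this ring closure a barrier of 23.7 kcal/mol in the gas phase. For acetonitrile, the conductor-like model lowers the barrier by 0.5 kcal/mol; SMD lowers it by 1.0 kcal/mol: the first counts as about the same as in the gas phase. For toluene, the conductor-like model lowers the barrier by 0.2 kcal/mol; SMD lowers it by 0.6 kcal/mol: the first counts as about the same as in the gas phase. Between the two solvents in the conductor-like model the barrier differs by 0.3 kcal/mol, which counts as about the same.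

B: And the charges on the reacting atoms?

A: By charge is meant the IAO charge. The labelled atoms are C8 with the cyclobutane ring on it, C6 and C7 of the vinyl group, and N9 and N3 of the diazo group; at them C7-N3 forms, C7-C6 and C8-N9 drop to single bonds, C6-C8 rises to a double bond, and N9-N3 is drawn double on both sides. At the transition state the labelled atoms bear 0.28 e less charge, signs aside, than at the reactant end of the path. Take 100 steps computed alike whose labelled atoms bear over 0.10 e less charge, signs aside, at the transition state: acetonitrile in the conductor-like model lowers the barrier in 31 of them, leaves it about the same in 35 and raises it in 34; this step is among the 35 with about the same barrier; in SMD acetonitrile lowers this step's barrier.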